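Bonds to make in `c1csc([C:2]#[N+:3][O-:1])c1.C=CC[CH:4]=[CH2:6]>>C=CC[C@@H:4]1[C:2](c2cccs2)=[N:3][O:1][CH2:6]1`: C2-C4 and O1-C6. Two bonds form and none breaks outright. As drawn, C2-N3 goes from a triple bond to a double bond, and C4-C6 drops to a single bond. As drawn, from left to right, this step is a 1,3-dipolar cycloaddition of a nitrile oxide to an alkene. Partner A is `[O-:1][N+:3]#[C:2]c1cccs1`, which bears O1, C2 and N3, and partner B is `C=CC[CH:4]=[CH2:6]`, which bears C4 and C6.

Now what sits on the reacting atoms. C2 carries a thiophene ring, joined through the ring carbon next to sulfur. N3 has a formal positive charge and O1 a formal negative one. C4 carries the allyl group, and C6 is a plain methylene end. The second double bond of partner B, the terminal one in the allyl group, is still there in the product. The product ring is five-membered and holds one nitrogen and one oxygen next to each other.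

Things to settle: does anything sit between the two ends of the path, how long are the new bonds at the saddle point, how far has each come, which partner gives electrons, what does it cost to bend each partner into shape, and how high is the climb?

In the calculation, the path runs in one stage, and the saddle point carries a single imaginary frequency of 393i cm-1. The optimised structure has C2-C4 at 2.21 Å and O1-C6 at 2.30 Å at the transition state. For comparison, the path closes with a C2-C4 distance of 1.52 Å at the product end of the path and an O1-C6 distance of 1.44 Å.

How far have the bonds come? By bond order is meant the Wiberg bond order in the IAO basis, by charge the IAO charge. The bond order of C2-C4 at the transition state, 0.30, is larger than that of O1-C6, 0.24. C2-C4 has covered 31% of the way to its product bond order at the transition state, and O1-C6 has covered 25% of the way to its product bond order. On average the two forming bonds stand at 28% of their change in bond order. The bonds already present stand at a C2-N3 bond order of 2.02, a C4-C6 bond order of 1.64 and an O1-N3 bond order of 1.41. The saddle point is early.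

Electrons next: which way do they move? Partner B has given up 0.05 e of charge at the transition state, and partner A has taken up 0.05 e of charge at the transition state.

Now the energies. Unless something else is named, an energy here is a free energy (low modes after Grimme, 1 M) at B3LYP-D3(BJ)/def2-SVP in the gas phase and a barrier is counted from the complex of the two partners. For the frontier orbitals, the gap from the HOMO of partner B to the LUMO of partner A, 5.3 eV, is smaller than the gap from the HOMO of partner A to the LUMO of partner B, 6.2 eV.

What does bending each partner cost? As computed, the electronic distortion energy of partner B at B3LYP-D3(BJ)/def2-SVP in the gas phase, 4.5 kcal/mol, is smaller than that of partner A, 19.5 kcal/mol.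

How high is the climb from the complex? The calculation gives a barrier of 16.9 kcal/mol at B3LYP-D3(BJ)/def2-SVP in the gas phase, in free energy (low modes after Grimme, 1 M), above the complex of the two partners.

Where does the step end? The computed path closes with a -31.2 kcal/mol reaction energy at B3LYP-D3(BJ)/def2-SVP in the gas phase, in free energy (low modes after Grimme, 1 M), between the minima at the two ends of the path. This step's reaction energy is better taken from ωB97M-V/def2-TZVP, which on the same geometries gives -40.0 kcal/mol in free energy.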